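`CC(=O)[C:9]#[N+:1][O-:2].COC(=O)[CH:7]=[CH2:4]`

The question: at what point of its path does the saddle point of this step lie, and where does that place the step among the others of its class? An acetyl group sits on C9 and a methyl ester group on C7, as the drawn reaction shows: `CC(=O)[C:9]#[N+:1][O-:2].COC(=O)[CH:7]=[CH2:4]>>COC(=O)[C@@H:7]1[O:2][N:1]=[C:9](C(C)=O)[CH2:4]1`. One reactant is `CC(=O)[C:9]#[N+:1][O-:2]`: C9 is triply bonded to N1, N1 carries a formal positive charge, and O2, bonded to N1, carries a formal negative charge. The other reactant is `[CH2:4]=[CH:7]C(=O)OC`: C7 and C4 share a double bond, C7 bears one hydrogen and the ester group, and C4 is a methylene end with two hydrogens. The carbonyl carbon of the acetyl group stands directly next to C9, and the carbonyl carbon of the ester group directly next to C7. N1 and O2 bear no substituent; N1 is bonded only to C9 and O2. The product is `COC(=O)[C@H]1CC(C(C)=O)=NO1`.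

The step drawn here, read from left to right, is a 1,3-dipolar cycloaddition of a nitrile oxide to an alkene.

Two bonds form in this step, each joining an end of one reactant to an end of the other. C9-C4 forms between the carbon that carries the acetyl group and the methylene end. O2-C7 forms between the oxygen and the carbon that carries the ester group. C4-C7 drops to a single bond. C9-N1 drops to a double bond. N1-O2 is drawn as a single bond on both sides of the arrow. At the saddle point the reacting atoms C9, N1, O2, C7 and C4 form a ring of five atoms. The drawn product carries no formal charge on N1 or O2. In it, C9 bears the acetyl group, is doubly bonded to N1 and is singly bonded to C4. C4 stands between C7 and C9 as a methylene group with its two hydrogens. C7 has four different neighbours, namely its hydrogen, the ester group, C4 and O2, and is drawn with one definite configuration. O2 is bonded to N1 and C7.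

A bond's progress is the share made of its change in Wiberg bond order from end to end of the path; the energies, electronic, in the gas phase, at B3LYP-D3(BJ)/def2-SVP, count from the complex of the two partners. The step has a barrier of 12.7 kcal/mol and a reaction energy of -34.2 kcal/mol. At the saddle point C9-C4 measures 2.16 Å (bond order 0.28) and O2-C7 measures 2.57 Å (bond order 0.14). There the two forming bonds have come 22% of their way on the mean; in its class, 1,461 steps computed alike, the median is 26% and eight of ten lie between 21% and 31%: this step lies at the lower edge of that span, within a point of its end. Of these steps the half with a reaction energy of -34.6 kcal/mol or under has its saddle points at a median of 24%, the other half at 29%: in this class the bonds have come less far at the saddle points of the more downhill steps; this step is of the less downhill half. Three classes, computed alike and ordered by their median reaction energies, each with that median and, behind it, the median of how far the bonds have come at its saddle points: this step's class, 1,461 steps: -34.6 kcal/mol, 26%; a propargyl Claisen-type [3,3]-sigmatropic rearrangement to an allene, 120 steps: -24.9 kcal/mol, 38%; a 1,3-dipolar cycloaddition of nitrous oxide to an alkene, 71 steps: +0.9 kcal/mol, 42%. On a next step of this step's class allow for 5 points to either side of the class's median: eight of ten or more of its steps lie within that; less far the more downhill that next step is. On the same geometries the more reliable ωB97M-V/def2-TZVP gives this step a reaction energy of -43.7 kcal/mol. At ωB97M-V/def2-TZVP the median reaction energy for this step's class would be about -45 kcal/mol in place of -34.6 kcal/mol. At ωB97M-V/def2-TZVP the median reaction energy for the 1,3-dipolar cycloaddition of nitrous oxide to an alkene would be about -5 kcal/mol in place of +0.9 kcal/mol, so over half of the steps counted for it are downhill, not uphill.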